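A: The forecaster thought first of the two methoxy groups.

B: Where do they sit? Draw the step for me.

A: Here it is, with labels on the reacting atoms: `CO[C@H:4]([CH:7]=[CH2:5])[C@H:8](OC)[CH:3]=[CH2:1]>>CO/[CH:4]=[CH:7]\[CH2:5][CH2:1]/[CH:3]=[CH:8]\OC`.

B: So C4 and C8 are joined to each other, and each carries a methoxy group and an alkene.

A: Yes. The alkene on C4 is C7 and C5, and the alkene on C8 is C3 and C1. Going to the right, C4-C8 breaks and the new bond C5-C1 forms. C7-C4 and C8-C3 each rise to a double bond, while C5-C7 and C3-C1 each drop to a single bond.

B: What is the class of the step?

A: As drawn, from left to right, this step is a Cope rearrangement.

B: What did the forecaster make of the methoxy groups?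

A: The forecaster reasoned that an oxygen lone pair on a carbon losing a bond should stabilize the allyl-radical-like character developing there. It reasoned that C4-C8 should therefore break more readily and that the two allyl halves should hang together more loosely than in the unsubstituted parent.

B: What geometry came out of that?

A: The forecaster expected a well stretched C4-C8 at the transition state. It expected C5-C1 to be longer still, since bond formation between the unsubstituted ends should trail.

B: And the energy?

A: The forecaster judged the conjugation of each oxygen with its alkene in the product to be a considerable gain over the reactant. The forecaster concluded that a strongly downhill step with oxygen-assisted cleavage should have an early transition state. It expected a barrier noticeably below that of the bare hydrocarbon.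

B: Then take the energies first.

A: Energies are given in free energy (harmonic, 1 atm) at ωB97X-D/def2-TZVP//B3LYP-D3(BJ)/def2-SVP in the gas phase and a barrier is counted from the minimum at the reactant end of the path, unless something else is named.

B: How high is the climb?

A: The calculation gives a barrier of 35.1 kcal/mol above the minimum at the reactant end of the path, in free energy (harmonic, 1 atm) at ωB97X-D/def2-TZVP//B3LYP-D3(BJ)/def2-SVP in the gas phase. The blind forecast of 27.0 kcal/mol for the barrier in free energy (harmonic, 1 atm) above the minimum at the reactant end of the path at ωB97X-D/def2-TZVP//B3LYP-D3(BJ)/def2-SVP in the gas phase proved 8.1 kcal/mol too low.

B: How do the two ends of the path compare?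

A: Between those ends lies a -7.9 kcal/mol reaction energy between the minima at the two ends of the path, in free energy (harmonic, 1 atm) at ωB97X-D/def2-TZVP//B3LYP-D3(BJ)/def2-SVP in the gas phase.

B: Now the geometry, starting with the breaking bond.

A: The optimised structures have C4-C8 at 1.56 Å at the reactant end of the path and C4-C8 at 2.17 Å at the transition state. The forecast of 2.15 Å for C4-C8 proved 0.02 Å too short, which counts as a hit.

B: And the forming bond?

A: Here the computed structures show C5-C1 at 1.55 Å at the product end of the path and C5-C1 at 2.25 Å at the transition state. The forecast of 2.35 Å for C5-C1 proved 0.10 Å too long, which counts as a hit. C5-C1 at the transition state, 2.25 Å, is longer than C4-C8, 2.17 Å.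

B: What shape do the reacting atoms take at the saddle point?

A: The six reacting atoms lie roughly as in the chair form of cyclohexane. Along the path the bonds change in one stage.

B: What about the charge on the four carbons at the ends of those two bonds?

A: The bond orders are of Wiberg's kind, in the IAO basis and the charges are IAO charges, at B3LYP-D3(BJ)/def2-SVP. The calculation assigns a charge of 0.09 e on C4 at the reactant end of the path and a charge of 0.05 e on C4 at the transition state. Its counterpart has a charge of 0.09 e on C8 at the reactant end of the path and a charge of 0.05 e on C8 at the transition state. At the terminal carbons we find a charge of -0.29 e on C5 at the reactant end of the path and a charge of -0.27 e on C5 at the transition state. The other end shows a charge of -0.29 e on C1 at the reactant end of the path and a charge of -0.27 e on C1 at the transition state.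

B: And the carbon-carbon bonds next to those two?

A: The saddle point has a C7-C4 bond order of 1.34 and a C8-C3 bond order of 1.34. Beside them stand a C5-C7 bond order of 1.53 and a C3-C1 bond order of 1.53.

B: How far have the breaking and forming bonds come?

A: Their orders are a C4-C8 bond order of 0.40 and a C5-C1 bond order of 0.36. C5-C1 stands at 37% of its change in bond order. C4-C8 stands at 57% of its change in bond order. On average the two forming and breaking bonds stand at 47% of their change in bond order.

B: Where does that place the transition state?

A: The blind forecast that the transition state would be early does not hold: this is a central transition state.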